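The forecaster had before it the two drawn structures, the list of bonds that change, the level of theory and the medium. It had no geometry of the saddle point, no bond order and no energy. The case is the rearrangement `C=[C:1](/[N:7]=[CH:5]\C)[CH:4]=O>>C=[C:1]=[N:7][CH:5](C)[CH:4]=O`, in which one molecule gives one molecule.

What the drawings show can be said plainly. In the reactant `C=[C:1]([CH:4]=O)/[N:7]=[CH:5]\C` the formyl carbon C4 is bonded to C1, and C1 is bonded to N7, which is in turn doubly bonded to C5. In the product `C=[C:1]=[N:7][CH:5](C)[CH:4]=O` the formyl carbon is bonded to C5. Between the two pictures C1-C4 breaks and C4-C5 forms. The bond C1-N7 rises to a double bond, and C5-N7 drops to a single bond. The reacting atoms C1, N7, C5 and C4 make up a ring of four atoms at the transition state.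

From these drawings the forecaster reasoned that the formyl carbon would bridge the two carbon termini in that ring. It reasoned that the tight angle in a ring of this size should keep both partial bonds long. The breaking bond was expected to be somewhat shorter than the forming one, because the forecaster judged the product side to be the less favourable one, but that inference is mistaken: by Hammond's postulate a less favourable product points to a later transition state, with a longer breaking bond and a shorter forming one. The forecaster pictured C4 at roughly equal distance from C1 and C5, and it concluded that the transition state should be central. For the barrier, the forecaster argued that a constrained acyl migration of this kind should demand a thermally hard climb.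

The geometry comes first. The calculation gives lengths of 2.08 Å for C4-C5 and 2.03 Å for C1-C4 at the transition state. A word on terms is needed here: by bond order is meant the Wiberg bond order in the IAO basis, by charge the IAO charge, at B3LYP-D3(BJ)/def2-SVP on the data set's geometries. At the saddle point the calculation gives C4-C5 with a bond order of 0.37 at the transition state and C1-C4 with a bond order of 0.37. The two bonds to nitrogen appear as C1-N7 with a bond order of 1.45 and C5-N7 with a bond order of 1.27. On how far each of the two carbon-carbon bonds has changed: C4-C5 stands at 38% of its change in bond order, and C1-C4 stands at 65% of its change in bond order. For the pair as a whole, on average the two forming and breaking bonds stand at 51% of their change in bond order.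

The energies need their convention: barriers are counted from the reactant as the data set optimised it on its own; unless something else is named they are given in electronic energy, in the gas phase, at B3LYP-D3/TZVP. The RGD1 data set gives the energies, at B3LYP-D3/TZVP; ours, on the set's geometries, are the bond orders and charges, at B3LYP-D3(BJ)/def2-SVP; the set assigned the saddle point to this reaction with a trained classifier, and it reports no path followed from it at a DFT level. For the forward direction the calculation gives a barrier of 76.1 kcal/mol in electronic energy at B3LYP-D3/TZVP in the gas phase (above the reactant as the data set optimised it on its own). Between the two sides it gives a reaction energy of 9.0 kcal/mol in electronic energy at B3LYP-D3/TZVP in the gas phase (between the molecules of the two sides, each as the data set optimised it on its own). For the way back it gives a 67.0 kcal/mol reverse barrier in electronic energy at B3LYP-D3/TZVP in the gas phase (above the product as the data set optimised it on its own).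

The verdicts can now be taken item by item. On the forming bond: the blind forecast of 2.15 Å for C4-C5 at the transition state is 0.07 Å longer than the calculated value and counts as a hit. On the breaking bond: the forecast of 2.05 Å for C1-C4 is 0.02 Å longer than the calculated value and counts as a hit. On the position of the saddle point: the blind forecast that the transition state would be central holds: the transition state is central. On the height of the climb: the blind forecast of 38.0 kcal/mol for the barrier in electronic energy at B3LYP-D3/TZVP in the gas phase (above the reactant as the data set optimised it on its own) lies 38.1 kcal/mol under the calculated value.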